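`C[N-:4][N+:7]#[C:8]c1ccc([N+](=O)[O-])cc1.[CH2:9]=[CH2:2]`

Look at the ring of five reacting atoms at the transition state: N4, N7, C8, C9 and C2. Here is the step as drawn: `C[N-:4][N+:7]#[C:8]c1ccc([N+](=O)[O-])cc1.[CH2:9]=[CH2:2]>>C[N:4]1[N:7]=[C:8](c2ccc([N+](=O)[O-])cc2)[CH2:9][CH2:2]1`. The step drawn here, read from left to right, is a 1,3-dipolar cycloaddition of a nitrile imine to an alkene.

Read the left side with care. N4 carries the methyl group and the negative charge, N7 carries the positive charge, and C8 carries the nitrophenyl group, while C9 and C2 are the two carbons of the alkene. Now look at the right side. C8-C9 is a new bond, N4-C2 is a new bond, and C9-C2 drops to a single bond. In the product, N7 and C8 are joined by a double bond.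

One saddle point lies between these two sides. What number do you write down for its barrier? In which kind of energy do you quote it? From which starting point do you count it?

Let us fix our terms: unless the sentence names something else, read every energy as electronic energy at ωB97M-V/def2-TZVP on geometries from B3LYP-D3(BJ)/def2-SVP in the gas phase and every barrier as measured from the separated molecules. Start with the bare electronic energy. The calculation gives a barrier of 4.0 kcal/mol at ωB97M-V/def2-TZVP//B3LYP-D3(BJ)/def2-SVP in the gas phase, in electronic energy, above the separated molecules.

What happens with zero-point energy? The step then has a barrier of 5.5 kcal/mol at ωB97M-V/def2-TZVP//B3LYP-D3(BJ)/def2-SVP in the gas phase, in electronic energy with zero-point energy, above the separated molecules. And with enthalpy? Here you find a barrier of 4.6 kcal/mol at ωB97M-V/def2-TZVP//B3LYP-D3(BJ)/def2-SVP in the gas phase, in enthalpy, above the separated molecules. Next comes free energy, in its plain harmonic form, and the step shows a barrier of 16.9 kcal/mol at ωB97M-V/def2-TZVP//B3LYP-D3(BJ)/def2-SVP in the gas phase, in free energy (harmonic, 1 atm), above the separated molecules. What about the low modes? Treated after Grimme, they give a barrier of 17.0 kcal/mol at ωB97M-V/def2-TZVP//B3LYP-D3(BJ)/def2-SVP in the gas phase, in free energy (low modes after Grimme, 1 atm), above the separated molecules.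

One setting remains, the standard state. A standard state is the fixed concentration of each dissolved species to which a free energy refers. Take that reference in the harmonic form, and you have a barrier of 15.1 kcal/mol at ωB97M-V/def2-TZVP//B3LYP-D3(BJ)/def2-SVP in the gas phase, in free energy (harmonic, 1 M), above the separated molecules. With the low modes after Grimme, the step has a barrier of 15.1 kcal/mol at ωB97M-V/def2-TZVP//B3LYP-D3(BJ)/def2-SVP in the gas phase, in free energy (low modes after Grimme, 1 M), above the separated molecules.

So far, every count has begun at the separated molecules. The two partners also meet in a complex, and that minimum offers a second start. From there, the calculation finds a barrier of 8.0 kcal/mol at ωB97M-V/def2-TZVP//B3LYP-D3(BJ)/def2-SVP in the gas phase, in electronic energy, above the complex of the two partners. Switch to free energy, and the same start gives a barrier of 11.0 kcal/mol at ωB97M-V/def2-TZVP//B3LYP-D3(BJ)/def2-SVP in the gas phase, in free energy (low modes after Grimme, 1 atm), above the complex of the two partners. How far apart do the two zeros lie? Counted from the complex of the two partners the barrier in electronic energy at B3LYP-D3(BJ)/def2-SVP in the gas phase is 5.2 kcal/mol higher than counted from the separated molecules. The depth of the complex is no sharp number here: in a double-zeta basis close partners borrow each other's basis functions, and that lowers both the complex and the transition state by a few kcal/mol against the separated molecules.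

Where does the step lead? The step has a -71.3 kcal/mol reaction energy at ωB97M-V/def2-TZVP//B3LYP-D3(BJ)/def2-SVP in the gas phase, in electronic energy, between the minima at the two ends of the path. The calculation also gives a -65.0 kcal/mol reaction energy at B3LYP-D3(BJ)/def2-SVP in the gas phase, in electronic energy, between the minima at the two ends of the path.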